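`CC(C)(C(F)(F)F)[C:4]#[CH:2].C[BH:9]C>>CC(C)(C(F)(F)F)/[CH:4]=[CH:2]/[B:9](C)C`

`CC(C)(Br)[C:4]#[CH:2].C[BH:9]C>>CC(C)(Br)/[CH:4]=[CH:2]/[B:9](C)C`

The pair shown is made of two reactions of a single class: from left to right as drawn, a hydroboration of an alkyne by a free monomeric borane, boron and hydrogen adding to one side over four centres each time.

The trifluoromethyl member carries a trifluoromethyl group at the position where the bromo member carries a bromine atom, and this is the one change between the two reactions. On the left-hand side of each reaction stand two molecules: a terminal alkyne, with the triple bond C2-C4 and C2 at its open end, and a borane, in which B9 bears two methyl groups and the hydrogen H9. On the right-hand side stands one molecule, an alkene with the boron on C2 and the former H9 on C4. For both members, the right-hand side has two bonds that the left-hand side lacks, C2-B9 and C4-H9. B9-H9 is lost, and C2-C4, triple on the left, is drawn double on the right. The changed group stands on none of the atoms C2, C4, B9 or H9. On both sides of each reaction it is attached to a carbon that also bears two methyl groups and is bonded to C4. That one carbon separates the group from C4, and that carbon and C4 separate it from C2.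

Structures are not part of the comparison: reactants and products are the gas-phase ones in both media; lower means further towards the negative; at 1.0 kcal/mol or less apart, two reaction energies are too close to call; the reaction energies compared are electronic ones, from the single level B3LYP-D3(BJ)/def2-SVP; both reaction energies are defined alike: the difference between the separate, relaxed molecules of the two sides, with the left-hand side subtracted.

For the reaction energy in the gas phase the calculation returns -55.7 kcal/mol for the trifluoromethyl member and -56.8 kcal/mol for the bromo member: the bromo member is lower in reaction energy by 1.1 kcal/mol.

In a conductor-like polarizable continuum model of toluene, -54.7 kcal/mol is computed as the reaction energy of the trifluoromethyl member, -55.8 kcal/mol as that of the bromo member: a difference of 1.1 kcal/mol, and the bromo member lies lower.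

The bromo member's reaction energy less the trifluoromethyl member's equals the energy of an exchange on paper, in which the bromo member's reaction runs forwards and the trifluoromethyl member's backwards.

The shifts from the gas phase to the conductor-like model of toluene are +1.0 kcal/mol (the trifluoromethyl member) and +1.0 kcal/mol (the bromo member): the difference stays at -1.1 kcal/mol, the same to the tenth.

In this class, where 75 pairs of 50 reactions are counted, a pair's difference changes by a median of 0.2 kcal/mol, against 1.1 kcal/mol for a reaction energy alone, both as sizes; in eight pairs out of ten the change is 0.2 kcal/mol or less; for the 50 pairs that can be ranked in the gas phase, the ranking in the conductor-like model of toluene is the same in 49, reversed in none and too close to call in 1; that count includes this pair.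

If the pair is a new one of this class, carry the difference in the gas phase over unchanged; eight times out of ten the difference in the conductor-like model of toluene lies within 0.2 kcal/mol of that; in 49 of the 50 ranked pairs the lower member stays the same; for a single reaction energy the median shift is 1.1 kcal/mol, two times the difference's 0.2 kcal/mol or more; agreement between the two settings is counted; the accuracy of the continuum model is a separate matter.

In this pair the difference is the same to the tenth at both settings, within the rule's 0.2 kcal/mol; in the gas phase as in the conductor-like model of toluene, the lower reaction energy belongs to the bromo member.

How often such an estimate holds was counted on some computed cases of the class; for further cases it may hold less often.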